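`Cl[C:6]([CH:2]=[C:9]=[O:10])=[O:4].FC(F)(F)/[N:5]=[CH:8]/c1ccccc1`

Which bonds have to be made and broken, at O4, C8, C9 and N5 and at their neighbours, in `Cl[C:6]([CH:2]=[C:9]=[O:10])=[O:4].FC(F)(F)/[N:5]=[CH:8]/c1ccccc1>>FC(F)(F)[N:5]1[C:9](=[O:10])[CH:2]=[C:6](Cl)[O:4][C@H:8]1c1ccccc1`?

As drawn, from left to right, this step is a [4+2] cycloaddition of an alpha-oxoketene with an imine to a 2,3-dihydro-1,3-oxazin-4-one.

What are the two molecules on the left? The alpha-oxoketene `[O:10]=[C:9]=[CH:2][C:6](=[O:4])Cl` is an open chain. C6 is an acid chloride carbon, with its chlorine and a double bond to O4, and it is joined by a single bond to C2. C2 bears one hydrogen and a double bond to C9, and C9 has a double bond to O10. The imine `FC(F)(F)/[N:5]=[CH:8]/c1ccccc1` has its double bond between N5 and C8.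

What stands on the right? The product `[O:10]=[C:9]1[CH:2]=[C:6](Cl)[O:4][C@@H:8](c2ccccc2)[N:5]1C(F)(F)F` is one molecule, built on a six-membered ring of N5, C9, C2, C6, O4 and C8. O10 stands outside this ring, on C9.

Which bonds are new? Two bonds form. O4-C8 forms, joining the oxygen of the acid chloride end to the imine carbon. C9-N5 forms, joining the ketene carbon to the imine nitrogen.

Which bonds are gone? As drawn, no bond breaks outright, and the change lies in the bond orders. O4-C6 drops to a single bond. C2-C9 drops to a single bond. C8-N5 drops to a single bond. C6-C2 rises to a double bond.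

What sits at the imine atoms that take up the new bonds? N5 carries a trifluoromethyl group. C8 carries a phenyl ring and one hydrogen, and in the product its four different neighbours make it a stereocentre, drawn in one configuration.

Both levels are run on one set of geometries, from B3LYP-D3(BJ)/def2-SVP; by reaction energy is meant the difference between the separate, relaxed molecules of the two sides; all energies are electronic energies in the gas phase.

At B3LYP-D3(BJ)/def2-SVP this step's reaction energy is -20.5 kcal/mol; at ωB97M-V/def2-TZVP it is -19.0 kcal/mol; that is a shift of +1.5 kcal/mol.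

Over 40 counted steps of this class, the shift has its median at +5.5 kcal/mol; +2.3 kcal/mol to +6.3 kcal/mol holds eight of ten; this step is among those counted and lies under that span.

For a further step in this class, the estimate of the reaction energy at ωB97M-V/def2-TZVP is the value at B3LYP-D3(BJ)/def2-SVP plus 5.5 kcal/mol, with a margin of 3.2 kcal/mol (how far the span above reaches from its median); that margin is on the change of level alone.

Worked on this step, -20.5 kcal/mol plus 5.5 kcal/mol makes -15.0 kcal/mol; at ωB97M-V/def2-TZVP the calculation gives -19.0 kcal/mol, 4.0 kcal/mol away, outside the margin.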